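Which bonds have to be made and broken, named by their atom labels? The drawn reaction holds the answer: `CC(=O)OC[C:5](=[C:9]=[O:10])[C:2](C)=[O:4].C[C:8]#[C:1]C>>CC(=O)OC[c:5]1[c:9](=[O:10])[c:1](C)[c:8](C)[o:4][c:2]1C`. As drawn, from left to right, this step is a [4+2] cycloaddition of an alpha-oxoketene with an alkyne to a 4H-pyran-4-one.

What does each molecule bring? The alpha-oxoketene `CC(=O)OC[C:5](=[C:9]=[O:10])[C:2](C)=[O:4]` has C5 doubly bonded to C9, and C9 doubly bonded to O10. C9 bears nothing beyond these two atoms. C5 also bears a methylene group that carries an acetate ester, along with the acetyl carbon C2, which holds a methyl group and the carbonyl oxygen O4. The alkyne `C[C:8]#[C:1]C` is a chain of four carbons with the triple bond between C8 and C1. Each of these two atoms carries one methyl group, and neither bears a hydrogen.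

Which new bonds appear? O4-C8 forms between the acetyl oxygen and one alkyne carbon. C9-C1 forms between the ketene carbon and the other alkyne carbon. No bond breaks in the drawing.

Which existing bonds change their drawn order? C2-C5 rises to a double bond. O4-C2 drops to a single bond, and C5-C9 drops to a single bond. C8-C1 goes from a triple bond to a double bond.

What ring results? The product `CC(=O)OC[c:5]1[c:2](C)[o:4][c:8](C)[c:1](C)[c:9]1=[O:10]` holds a six-membered ring that runs C5, C9, C1, C8, O4, C2 and back to C5, with O10 as the ketone oxygen on C9.

As its zero a barrier has the separated molecules; every barrier here is an electronic energy at B3LYP-D3(BJ)/def2-SVP; every structure stays as optimised in the gas phase; a solvent model changes the energy alone. From the gas phase to a conductor-like polarizable continuum model of toluene this step's barrier goes from 14.6 kcal/mol to 15.7 kcal/mol: a change of +1.1 kcal/mol. Among the steps counted for the class, 277 in all, this change of medium moves the barrier by +1.4 kcal/mol in the median; +0.8 kcal/mol to +1.8 kcal/mol covers eight of ten steps; this step, itself counted, lies within that span. As for a further step of this class, the class's rule gives that step's barrier in the conductor-like model of toluene as the one in the gas phase plus 1.4 kcal/mol, plus or minus 0.6 kcal/mol, the farthest that the span runs from its median; that margin is on the change of medium alone. On the present step 14.6 kcal/mol plus 1.4 kcal/mol comes out at 16.0 kcal/mol; the calculation in the conductor-like model of toluene gives 15.7 kcal/mol; the gap, 0.3 kcal/mol, lies inside the margin; without the 1.4 kcal/mol of the rule the gap is 1.1 kcal/mol. On the same geometries the more reliable ωB97M-V/def2-TZVP gives this step a gas-phase barrier of 21.9 kcal/mol.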